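Look at the groups on the reacting atoms in `N#CC[N:5]=[N+:7]=[N-:6].C[C:3]#[C:8]C=O>>C[c:3]1[n:5](CC#N)[n:7][n:6][c:8]1C=O`. The step drawn here, read from left to right, is a 1,3-dipolar cycloaddition of an azide to an alkyne.

Start with the azide, `N#CC[N:5]=[N+:7]=[N-:6]`. You have a chain of three nitrogens, N5, N7 and N6. N5 carries a cyanomethyl group: a methylene with a cyano group on it. N7 stands in the middle of the chain and has the formal positive charge. N6 is the open end, with the formal negative charge and no substituent.

What about the alkyne, `C[C:3]#[C:8]C=O`? Its triple bond joins C3 and C8. C3 bears a methyl group. C8 bears a formyl group, so the aldehyde carbon stands directly on the triple bond.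

Which bonds are new? There are two, N5-C3 and N6-C8. You join the substituted nitrogen N5 to the methyl-bearing carbon, and the open end N6 to the formyl-bearing carbon. And what happens to the bonds that are already there? N5-N7, N7-N6 and C3-C8 all remain, and each gives up bond order. At the saddle point the reacting atoms N5, N7, N6, C8 and C3 form a ring of five atoms.

Now the product, `C[c:3]1[c:8](C=O)[n:6][n:7][n:5]1CC#N`. What is new in it is a five-membered ring of three nitrogens and two carbons. On that ring N5 bears the cyanomethyl group, C3 the methyl group and C8 the formyl group, while N7 and N6 carry no substituent.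

Both barriers are electronic energies in the gas phase, counted from the separated molecules, on geometries from B3LYP-D3(BJ)/def2-SVP. Between B3LYP-D3(BJ)/def2-SVP and B3LYP-D3(BJ)/def2-TZVP this step's barrier moves by +3.5 kcal/mol: from 12.7 kcal/mol to 16.2 kcal/mol. Over 131 steps of the class, computed alike, that change has a median of +3.6 kcal/mol; its middle eight tenths run from +3.0 kcal/mol to +4.9 kcal/mol: this step lies inside that span. What to allow for on a next step of this class computed alike: 1.3 kcal/mol around the barrier at B3LYP-D3(BJ)/def2-SVP with the class's median added, as in eight of ten or more of these steps. This step's own sum, 16.3 kcal/mol, misses its barrier at B3LYP-D3(BJ)/def2-TZVP by 0.1 kcal/mol: within the allowance; taken as it is, the barrier at B3LYP-D3(BJ)/def2-SVP misses that at B3LYP-D3(BJ)/def2-TZVP by 3.5 kcal/mol; this step is one of the 131 steps counted.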